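`CC[N+:7](=[CH2:1])[O-:6].C[CH:9]=[CH2:4]>>CC[N:7]1[CH2:1][CH2:4][C@H:9](C)[O:6]1`

`c1ccc([N+:7](=[CH2:1])[O-:6])cc1.C[CH:9]=[CH2:4]>>C[C@H:9]1[O:6][N:7](c2ccccc2)[CH2:1][CH2:4]1`

Taken from left to right as drawn, each of the two reactions is a 1,3-dipolar cycloaddition of a nitrone to an alkene.

The two drawings differ in one group: ethyl on N7 in the ethyl member, phenyl on N7 in the phenyl member. On the left-hand side of each reaction stand two separate molecules. One is the nitrone, in which N7 carries a formal positive charge, a double bond to the methylene carbon C1 and a single bond to O6, which carries a formal negative charge. The other is the alkene, with a double bond between the methylene end C4 and C9, and a methyl group on C9. On the right-hand side of each reaction stands one molecule, a ring of five atoms running N7, C1, C4, C9, O6 and back to N7, with no formal charges. The right-hand side has two bonds that the left-hand side lacks, the new bond C1-C4 and the new bond O6-C9. The double bonds are gone: C1-N7 drops to a single bond, and C4-C9 drops to a single bond. In both members and on both sides, the changed group sits directly on N7, an atom whose bonds change, and N7 is bonded to C1 and O6.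

Which member has the lower, that is the more negative, reaction energy is said only for differences above 1.0 kcal/mol; the same structures, those optimised at B3LYP-D3(BJ)/def2-SVP, are used at both levels; one definition serves both members: right-hand side less left-hand side, taken between the separate, relaxed molecules of the two sides; what is compared throughout is the electronic reaction energy in the gas phase.

The ethyl member has a reaction energy of -35.0 kcal/mol at M06-2X/def2-TZVP, the phenyl member one of -40.2 kcal/mol; the phenyl member's reaction energy is the lower of the two, by 5.2 kcal/mol.

At ωB97M-V/def2-TZVP the ethyl member shows a reaction energy of -35.9 kcal/mol, the phenyl member one of -41.0 kcal/mol; the phenyl member's reaction energy is the lower of the two, by 5.1 kcal/mol.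

On paper, the phenyl member's reaction forwards and the ethyl member's backwards add up to an exchange, whose energy is the phenyl member's reaction energy less the ethyl member's.

The ethyl member's reaction energy shifts by -0.9 kcal/mol between M06-2X/def2-TZVP and ωB97M-V/def2-TZVP; the phenyl member's shifts by -0.8 kcal/mol; that takes the difference from -5.2 kcal/mol to -5.1 kcal/mol: a change of 0.1 kcal/mol.

From 643 reactions of this class 534 pairs were formed and counted: one reaction energy shifts by 1.7 kcal/mol and a pair's difference by 0.3 kcal/mol (median sizes); in eight pairs out of ten the difference changes by 0.6 kcal/mol at most; of 381 pairs with a lower member at M06-2X/def2-TZVP, that member is still the lower at ωB97M-V/def2-TZVP in 357, the other one in none, and the call is too close in 24; this pair was itself counted for the class.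

For one more pair from the class, carry the difference at M06-2X/def2-TZVP over unchanged; eight times out of ten the difference at ωB97M-V/def2-TZVP lies within 0.6 kcal/mol of that; of the 381 ranked pairs the ranking survives in 357; single reaction energies are shifted at least twice as much, 1.7 kcal/mol against 0.3 kcal/mol in the median; agreement between the two settings is counted; the accuracy of either level is a separate matter.

Held against that rule, this pair's difference changes by 0.1 kcal/mol, within the rule's 0.6 kcal/mol; the phenyl member stays the lower member, at M06-2X/def2-TZVP and at ωB97M-V/def2-TZVP.

How often such an estimate holds was counted on some computed cases of the class; for further cases it may hold less often.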